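Here is the step as drawn: `CC(=O)N(C)[C:4]1=[C:8](C)[CH2:3][CH:6]=[CH:11][CH2:10]1>>CC(=O)N(C)[c:4]1[c:8](C)[cH:3][cH:6][cH:11][cH:10]1.[H][H]`. Look first at what hangs on the six-membered ring. H3 and H10 sit on C3 and C10, and neither carbon carries a substituent of its own. C3 is joined to C8, which bears a methyl group. C10 is joined to C4, which bears the nitrogen of a tertiary amide, with a methyl and an acetyl group on that nitrogen. So both substituents stand on the double bond C8-C4, and the other double bond, C11-C6, carries only hydrogens.

The step drawn here, read from left to right, is a loss of dihydrogen from a cyclohexa-1,4-diene to an arene.

As drawn, C3-H3 and C10-H10 break and H3-H10 forms, and the ring ends up as the arene `CC(=O)N(C)c1ccccc1C`.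

The forecaster assumed the ring would act like the unsubstituted one. The forecaster reasoned that the hydrogen transfer would be nonpolar, so that the methyl group and the amide would hardly matter. The forecaster judged that breaking C3-H3 and C10-H10 with H3-H10 only partly formed would be costly, and that the gain from the arene would come late. The forecaster reasoned that H3-H10 and the new ring would pay back both lost bonds, and that the step should end below its start.

Before any number, the ground rules: what follows is electronic energy at ωB97M-V/def2-TZVP on geometries from B3LYP-D3(BJ)/def2-SVP in the gas phase, with each barrier counted from the reactant at its lowest located minimum, wherever nothing else is named. From that starting point, the climb to the saddle point is a barrier that comes to 51.0 kcal/mol in electronic energy above the reactant at its lowest located minimum at ωB97M-V/def2-TZVP//B3LYP-D3(BJ)/def2-SVP in the gas phase. On the height of that climb, the blind forecast of 44.0 kcal/mol for the barrier in electronic energy above the reactant at its lowest located minimum at ωB97M-V/def2-TZVP//B3LYP-D3(BJ)/def2-SVP in the gas phase lies 7.0 kcal/mol under the calculated value.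

That one saddle point carries several honest numbers, depending on the kind of energy. The first correction brings in zero-point energy and gives a barrier that comes to 46.3 kcal/mol in electronic energy with zero-point energy above the reactant at its lowest located minimum at ωB97M-V/def2-TZVP//B3LYP-D3(BJ)/def2-SVP in the gas phase. Enthalpy comes next, with a barrier that comes to 45.9 kcal/mol in enthalpy above the reactant at its lowest located minimum at ωB97M-V/def2-TZVP//B3LYP-D3(BJ)/def2-SVP in the gas phase. Free energy in harmonic form brings a barrier that comes to 46.7 kcal/mol in free energy (harmonic, 1 atm) above the reactant at its lowest located minimum at ωB97M-V/def2-TZVP//B3LYP-D3(BJ)/def2-SVP in the gas phase. The treatment of low modes after Grimme places each vibration's entropy between that of a harmonic oscillator and that of a free rotor, the softer the vibration the closer to the rotor, while zero-point energy and enthalpy stay harmonic. That scheme gives a barrier that comes to 46.7 kcal/mol in free energy (low modes after Grimme, 1 atm) above the reactant at its lowest located minimum at ωB97M-V/def2-TZVP//B3LYP-D3(BJ)/def2-SVP in the gas phase. The standard state is the last switch, and harmonic free energy there shows a barrier that comes to 46.7 kcal/mol in free energy (harmonic, 1 M) above the reactant at its lowest located minimum at ωB97M-V/def2-TZVP//B3LYP-D3(BJ)/def2-SVP in the gas phase. The low-mode scheme at that standard state shows a barrier that comes to 46.7 kcal/mol in free energy (low modes after Grimme, 1 M) above the reactant at its lowest located minimum at ωB97M-V/def2-TZVP//B3LYP-D3(BJ)/def2-SVP in the gas phase.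

Next, keep the geometries fixed and change only the method. The barrier in electronic energy above the reactant at its lowest located minimum in the gas phase, always with the saddle point and the minima on both sides as optimised at B3LYP-D3(BJ)/def2-SVP, comes to 47.0 kcal/mol at B3LYP-D3(BJ)/def2-SVP, 47.1 kcal/mol at PBE0-D3(BJ)/def2-SVP, 52.6 kcal/mol at ωB97X-D/6-311+G(d,p), 52.0 kcal/mol at ωB97X-D/def2-SVP and 51.0 kcal/mol at ωB97M-V/def2-TZVP. Each change can also be read as a move away from the method that made the geometries. From B3LYP-D3(BJ)/def2-SVP to PBE0-D3(BJ)/def2-SVP//B3LYP-D3(BJ)/def2-SVP the barrier, counted from the reactant at its lowest located minimum, moves by 0.1 kcal/mol: the two values count as about the same; both barriers are in electronic energy in the gas phase. Next, from B3LYP-D3(BJ)/def2-SVP to ωB97X-D/def2-SVP//B3LYP-D3(BJ)/def2-SVP the barrier, counted from the reactant at its lowest located minimum, rises by 5.0 kcal/mol; both barriers are in electronic energy in the gas phase. Then from B3LYP-D3(BJ)/def2-SVP to ωB97X-D/6-311+G(d,p)//B3LYP-D3(BJ)/def2-SVP the barrier, counted from the reactant at its lowest located minimum, rises by 5.6 kcal/mol; both barriers are in electronic energy in the gas phase.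

Last comes where the step leads. The path closes with a 1.2 kcal/mol reaction energy in electronic energy between the minima at the two ends of the path at ωB97M-V/def2-TZVP//B3LYP-D3(BJ)/def2-SVP in the gas phase. The separated products give a 2.6 kcal/mol reaction energy in electronic energy between the separate, relaxed molecules of the two sides at ωB97M-V/def2-TZVP//B3LYP-D3(BJ)/def2-SVP in the gas phase. The geometry's own method gives a -1.5 kcal/mol reaction energy in electronic energy between the minima at the two ends of the path at B3LYP-D3(BJ)/def2-SVP in the gas phase. The blind forecast of -4.0 kcal/mol for the reaction energy in electronic energy between the separate, relaxed molecules of the two sides at ωB97M-V/def2-TZVP//B3LYP-D3(BJ)/def2-SVP in the gas phase lies 6.6 kcal/mol under the calculated value.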